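Bonds to break and make, from `C[Si](C)(C)O[C:8]1=[CH:3][CH2:1][O:9][S@@:2](=O)[CH2:7]1>>C[Si](C)(C)O[C:8]([CH:3]=[CH2:1])=[CH2:7].O=[S:2]=[O:9]`: C7-S2 and C1-O9 break, and no pair of unbonded atoms gets a new bond. As drawn, from left to right, this step is a retro-hetero-Diels-Alder loss of sulfur dioxide from a sultine to a diene.

Note to self on reading the reactant: the ring runs C8, C3, C1, O9, S2, C7 and back to C8, six atoms, with sulfur and one oxygen as its heteroatoms. C8 and C3 share the ring's only carbon-carbon double bond. C3 bears one hydrogen, and C8 bears the trimethylsilyloxy group through an oxygen that has no label here; that group is a bystander in the bond list, attached to C8 from start to finish. C1 and C7 are both methylene carbons, C1 between C3 and O9, C7 between S2 and C8. S2 is the stereocentre as drawn: it holds O9, C7 and an exocyclic oxygen by a double bond, and that oxygen also has no label and stays on sulfur throughout.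

Loss of C7-S2 and C1-O9 cuts the ring at two places, giving a carbon fragment and a sulfur fragment. C7, C8, C3 and C1 stay linked as a four-carbon chain, while S2 and O9 leave as a unit. C7-C8 rises to a double bond, C3-C1 rises to a double bond, and C8-C3 drops to a single bond. O9-S2 rises to a double bond. New in the products: the open chain has methylene ends at C7 and C1, its two double bonds flank the C8-C3 single bond, and S2 now bears two doubly bonded oxygens and no carbon.

The geometries come from B3LYP-D3(BJ)/def2-SVP; the barriers, electronic energies in the gas phase, count from the reactant at its lowest located minimum. This step's barrier reads 15.0 kcal/mol at B3LYP/def2-SVP and 14.4 kcal/mol at B3LYP-D3(BJ)/def2-SVP, a move by -0.6 kcal/mol. In its class, 105 steps computed alike, the same change comes to -0.6 kcal/mol in the median and to between -2.0 kcal/mol and +0.1 kcal/mol in eight of ten: this step lies inside that span. The barrier at B3LYP/def2-SVP with the class's median added came within 1.4 kcal/mol of the barrier at B3LYP-D3(BJ)/def2-SVP in eight of ten or more of these steps: allow for as much on a next step of the class. On this step itself 15.0 kcal/mol with the median added gives 14.4 kcal/mol, 0.0 kcal/mol from the 14.4 kcal/mol at B3LYP-D3(BJ)/def2-SVP: within that allowance; taken as it is, the barrier at B3LYP/def2-SVP misses that at B3LYP-D3(BJ)/def2-SVP by 0.6 kcal/mol; this step is one of the 105 steps counted.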